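Let us put the two structures on the board, `[H]/[N:2]=[CH:4]/[O:3][CH2:8][C:7]#[N:5]` on the left and `[N:5]1=[C:7]([NH:2][CH:4]=[O:3])[CH2:8]1` on the right, and start where the forecaster started. The forecaster pictured an open chain that would have to fold into a three-membered ring holding a carbon-nitrogen double bond. It reasoned that such a ring should be costly to reach. It also argued that the linear cyano group would have to bend sharply on the way to the ring. The forecaster thought the breaking carbon-oxygen bond was a strong one, and it thought the methylene carbon would give no support to a cation. It judged the imine nitrogen to be a weak nucleophile. The new carbonyl group and the new carbon-nitrogen bond were expected to pay back only part of that cost. On that reasoning the barrier should be very high, and the transition state was expected to lie late. The forecaster reasoned that addition of nitrogen to the nitrile carbon should be the more developed of the two closures, and it expected the ring closure to trail a little.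

Now we read the drawing ourselves. N2-C7 forms, C8-N5 forms and O3-C8 breaks. The oxygen that carried the methylene group in the reactant ends as the oxygen of a formyl group on N2. The reacting atoms form a ring of six atoms at the transition state.

We begin with geometry. For the nitrogen addition, the optimised saddle point has N2-C7 measuring 1.51 Å at the transition state, against N2-C7 measuring 1.36 Å at the product end of the path. The blind forecast of 1.65 Å for N2-C7 at the transition state was 0.14 Å too long, which counts as a hit. Next we look at the closure of the small ring, where the calculation finds C8-N5 measuring 2.29 Å, and at the other end C8-N5 measuring 1.55 Å at the product end of the path. On this second distance, the blind forecast of 2.05 Å for C8-N5 at the transition state was 0.24 Å too short. The departing oxygen goes from O3-C8 measuring 1.42 Å at the reactant end of the path to O3-C8 measuring 1.95 Å at the transition state.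

How far has each bond come? A word on bookkeeping: bond orders are Wiberg bond orders in the IAO basis and charges are IAO charges, at B3LYP-D3(BJ)/def2-SVP. We write the three entries under one another on the board: N2-C7 has made 72% of its change in bond order at the transition state, C8-N5 has made 39% of its change in bond order, and O3-C8 has made 56% of its change in bond order. Between the two forming bonds, along the path C8-N5 lags behind N2-C7, and along the path the bonds change in one stage. Across the set, the three forming and breaking bonds have made 56% of their change in bond order on average at the transition state. As for where the saddle point sits, the blind forecast that the transition state would be late does not hold: the saddle point is central.

What remains is the height of the climb, and for that we fix the convention: what follows is electronic energy at ωB97M-V/def2-TZVP on geometries from B3LYP-D3(BJ)/def2-SVP in the gas phase wherever nothing else is named, with each barrier counted from the minimum at the reactant end of the path. The product side comes with a 16.6 kcal/mol reaction energy in electronic energy between the minima at the two ends of the path at ωB97M-V/def2-TZVP//B3LYP-D3(BJ)/def2-SVP in the gas phase. For the climb itself we get a barrier of 59.9 kcal/mol in electronic energy above the minimum at the reactant end of the path at ωB97M-V/def2-TZVP//B3LYP-D3(BJ)/def2-SVP in the gas phase. Set against that number, the blind forecast of 68.0 kcal/mol for the barrier in electronic energy above the minimum at the reactant end of the path at ωB97M-V/def2-TZVP//B3LYP-D3(BJ)/def2-SVP in the gas phase was 8.1 kcal/mol too high.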